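The thiosulfinate `C[S@:8](=[O:3])[S:4][CH2:6]c1ccccc1` carries a methyl group and an oxygen, O3, on the sulfur S8, which is drawn with a defined configuration. S8 is bonded to a second sulfur, S4, and S4 is bonded in turn to the methylene carbon C6, which bears a phenyl group and two hydrogens, one of them named H6. The reaction as drawn is `C[S@:8](=[O:3])[S:4][CH2:6]c1ccccc1>>C[S:8][OH:3].c1ccc([CH:6]=[S:4])cc1`. The step drawn here, read from left to right, is a syn elimination of a thiosulfinate over five centres, giving a thiocarbonyl compound and a sulfenic acid. Three drawn bonds are involved: the C6-H6 bond breaks, the O3-H6 bond forms, and the S4-S8 bond breaks in the same step, which divides the molecule into two. At the saddle point the reacting atoms H6, O3, S8, S4 and C6 form a ring of five atoms. In the thiocarbonyl product, C6-S4 rises to a double bond, and C6 also bears the phenyl group and one hydrogen. In the sulfenic acid, S8-O3 drops to a single bond, S8 bears the methyl group and O3, and O3 bears the former H6 as a hydroxyl group. Counted from the reactant at its lowest located minimum: electronic energies, gas phase, geometries from B3LYP-D3(BJ)/def2-SVP throughout. This step's barrier reads 15.1 kcal/mol at B3LYP-D3(BJ)/def2-SVP and 25.9 kcal/mol at ωB97M-V/def2-TZVP, a move by +10.8 kcal/mol. Of its class 96 steps are computed alike: for them that move has a median of +10.6 kcal/mol, and eight of ten lie between +9.5 kcal/mol and +11.8 kcal/mol: this step lies inside that span. On a next step computed alike the B3LYP-D3(BJ)/def2-SVP barrier and the class's median together estimate the barrier that ωB97M-V/def2-TZVP would give, allowance 1.2 kcal/mol: for eight of ten or more of the counted steps the allowance was enough. Two distances for this step: 10.8 kcal/mol between its barriers at B3LYP-D3(BJ)/def2-SVP and at ωB97M-V/def2-TZVP as they stand, 0.2 kcal/mol once the median is added (25.7 kcal/mol): the latter is within the allowance. The 96 steps counted include this step.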